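For the step `C/[CH:5]=[C:1](/O)[NH:3][C:8]#N>>[H]/[N:3]=[C:1](\O)[C@H:5](C)[C:8]#N`, which bonds change between the labelled atoms, and what barrier does the calculation give?

The ring of atoms in which the bonds change has four members at the saddle point: C1, N3, C8 and C5. In this step a carbon-carbon bond forms, a carbon-nitrogen bond breaks, a carbon-nitrogen single bond becomes a double bond and a carbon-carbon double bond becomes a single bond; the steps of its class, steps that start from one molecule, taken from two public data sets and computed anew, all share this pattern of bonds between the same elements. Membership goes by the changing bonds and by which of them share an atom, not by what else the molecule bears; the largest member has 10 non-hydrogen atoms.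

The reactant is an open-chain enol whose carbon-carbon double bond joins C5 to C1. C5 bears a methyl group and one hydrogen. C1 bears the hydroxyl group and N3. N3 bears one hydrogen and the cyano group, whose carbon is C8. C1 and N3 stand between C5 and C8 in the reactant. C5-C8 forms, joining the carbon of the cyano group to C5, and N3-C8 breaks, which detaches that group from N3. N3-C1 rises to a double bond and C1-C5 drops to a single bond. In the product, C5 is a stereocentre bearing one hydrogen, the methyl group, the cyano group and C1; C1 bears the hydroxyl group, C5 and a doubly bonded N3, and N3 bears one hydrogen.

Both barriers count from the minimum at the reactant end of the path, at B3LYP-D3(BJ)/def2-SVP in the gas phase, with geometries and harmonic frequencies of that level; in this class one molecule passes through the saddle point. A barrier with zero-point energy is the electronic barrier plus the change in the energy that vibrations retain at absolute zero. This step has an electronic barrier of 55.2 kcal/mol; with zero-point energy it stands at 54.4 kcal/mol: a correction of -0.8 kcal/mol. 194 steps of the class are counted: their median correction is -2.3 kcal/mol, and four of five run from -3.1 kcal/mol to -1.6 kcal/mol; this step's correction lies over that range. To estimate a further step of this class, take 2.3 kcal/mol off its electronic barrier and expect to be within 0.8 kcal/mol, as for at least four in five counted steps. For this step the median correction gives 52.9 kcal/mol, the computed barrier 54.4 kcal/mol: a gap of 1.5 kcal/mol, outside the margin.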